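The reactant end of the path holds two separate molecules, the pyrone `O=c1o[cH:8][cH:6][cH:9][cH:4]1` and the alkene `C/[CH:1]=[CH:3]/[N+](=O)[O-]`. The pyrone is a six-membered ring of five carbons and one oxygen, with a carbonyl group on the carbon next to the ring oxygen. From that oxygen the ring runs through C8, C6, C9 and C4 to the carbonyl carbon. The alkene carries a methyl group on C1 and a nitro group on C3, and each of these two carbons also bears one hydrogen. The step as drawn is `O=c1o[cH:8][cH:6][cH:9][cH:4]1.C/[CH:1]=[CH:3]/[N+](=O)[O-]>>C[C@H:1]1[C@H:8]2OC(=O)[C@H:4]([CH:9]=[CH:6]2)[C@@H:3]1[N+](=O)[O-]`. The step drawn here, read from left to right, is a Diels-Alder reaction of a 2-pyrone with an alkene.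

Throughout, charges are IAO charges and bond orders are Wiberg bond orders in the IAO basis. Setting the two sides of the drawing against each other gives the bonds that change. Two bonds form, C4-C3 and C8-C1. The new bond C8-C1 links the ring carbon next to the ring oxygen to the carbon that bears the methyl group. The new bond C4-C3 links the ring carbon next to the carbonyl group to the carbon that bears the nitro group. Inside the former ring, C9-C6 rises to a double bond, while C4-C9 and C6-C8 drop to single bonds. C3-C1 drops to a single bond as well. In the drawn product, three bridges of two atoms each link C8 and C4: the ring oxygen with the carbonyl carbon, C6 with C9, and C1 with C3.

For the numbers along the path, energies are given in electronic energy at B3LYP-D3(BJ)/def2-SVP in the gas phase, unless something else is named, and a barrier is counted from the complex of the two partners. Where do the pair C4 and C3 and the pair C8 and C1 stand on the way to the transition state? 24% into the stretch of the path in which the bonds change, the electronic energy at B3LYP-D3(BJ)/def2-SVP in the gas phase stands at 18.3 kcal/mol above the complex of the two partners; C4-C3 is 2.51 Å long (bond order 0.11), C8-C1 is 2.37 Å long (0.16).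

Where does the transition state lie? The transition state is reached at 48% of the stretch of the path in which the bonds change. How high is the barrier? The calculation finds a barrier in electronic energy above the complex of the two partners at B3LYP-D3(BJ)/def2-SVP in the gas phase that comes to 24.7 kcal/mol. Beside it stands a barrier in electronic energy above the complex of the two partners at ωB97M-V/def2-TZVP//B3LYP-D3(BJ)/def2-SVP in the gas phase that comes to 26.8 kcal/mol. How far have the forming bonds come at the transition state? Early or late is judged here by the bond orders: on average the two forming bonds have come 41% of their way at the transition state (early under 40%, late over 60%), which makes it central; the place on the way, in per cent of the stretch, is a second measure. In the calculation, the path has a single stage.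

The bonds to look at next are again C4-C3 and C8-C1. 75% into the stretch of the path in which the bonds change, the electronic energy at B3LYP-D3(BJ)/def2-SVP in the gas phase stands at 12.4 kcal/mol above the complex of the two partners; C4-C3 is 2.04 Å long (bond order 0.65), C8-C1 is 1.75 Å long (0.82). At 75% of that stretch the path is not yet at its end: the energy there lies 26.4 kcal/mol above the minimum at the product end of the path. For the whole step the computed result is a reaction energy in electronic energy between the minima at the two ends of the path at B3LYP-D3(BJ)/def2-SVP in the gas phase that comes to -14.0 kcal/mol. B3LYP-D3(BJ)/def2-SVP puts this step's reaction energy too high: on the same geometries ωB97M-V/def2-TZVP gives -21.4 kcal/mol.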